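I begin with the bonds in `C(CN1CCCCC1)[N:6]1CCC(c2c3ccc(cc3on2)F)CC1.[CH3:4][Br:9]>>Fc1ccc2c(c1)onc2[C@H]1CC[N@+:6](CCN2CCCCC2)([CH3:4])CC1.[Br-:9]`: N6-C4 forms and C4-Br9 breaks. N6 carries three carbons in the substrate and four in the product, where it bears a formal positive charge. Br9 stands alone as bromide, with a formal negative charge. The change drawn is a halide displacement at carbon by a tertiary amine. How high is the saddle point of this step? Which kind of energy do I quote for it? And from which zero do I count? I need an energy now, and I fix its terms: barriers count from the separated molecules, as gas-phase electronic energy, unless noted. The neural network potential OrbMol v2 provided the energies and structures. I commit to the bare number as my reference: this step has a 21.2 kcal/mol barrier in electronic energy above the isolated molecules. Next I go from that kind of energy straight to free energy. What happens to my number? One term needs defining here. The treatment of low modes after Grimme gives each vibration an entropy between that of a harmonic oscillator and that of a free rotor, closer to the rotor the softer the vibration, and it keeps zero-point energy and enthalpy harmonic. The barrier measured from the separated molecules goes up by 13.2 kcal/mol when free energy (low modes treated after Grimme, 1 atm and 298 K) replaces electronic energy. I write down the result: this step has a 34.4 kcal/mol barrier in free energy above the separate molecules. That settles the kind of energy, and I turn to the zero. The reactant side has a minimum of its own, with the two partners held together. I keep the saddle point and change the zero. My electronic number becomes a 24.4 kcal/mol barrier in electronic energy above the two partners' complex. The electronic barrier is 3.2 kcal/mol higher from the two partners' complex than from the isolated molecules. I make the same change for the free energy and note a 27.3 kcal/mol barrier in free energy above the two partners' complex. The path was traced from a single initial conformer. The potential approximates ωB97M-V with def2-TZVPD.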